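The ring of atoms in which the bonds change at the saddle point is the place to begin, and the reaction as drawn names its members: `C/[N:9]=[N+:6](\C)[N-:1]C(=O)C(F)(F)F.CS[C:3]#[CH:4]>>CS[C:3]1=[CH:4][N:1](C(=O)C(F)(F)F)[N:6](C)[N:9]1C`.

As drawn, from left to right, this step is a 1,3-dipolar cycloaddition of an azimine to an alkyne.

At the saddle point the reacting atoms form a ring of five atoms: N1, N6 and N9 of `C/[N:9]=[N+:6](\C)[N-:1]C(=O)C(F)(F)F`, with C3 and C4 of `[CH:4]#[C:3]SC`. The drawing shows what each atom brings. N1 carries the trifluoroacetyl group, N6 and N9 each carry a methyl group, C3 carries the methylthio group and C4 a hydrogen. Two bonds form, N9-C3 and N1-C4. N9-N6, double as drawn on the left, drops to a single bond in the product. C3-C4, triple as drawn on the left, stands there as a double bond. The formal charges on N6 and N1 are absent from the product as drawn.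

The saddle point and the minima on both sides were optimised at B3LYP-D3(BJ)/def2-SVP, and each further level discussed here is a single point on those geometries. How high is the barrier to these bond changes? How far does that number differ from level to level? And what reaction energy belongs to each level?

For what comes next, the level is B3LYP-D3(BJ)/def2-SVP in the gas phase and the energies are given in electronic energy, unless something else is named; a barrier is counted from the separated molecules.

The first single point keeps the functional of the optimisation and changes the basis set: set against B3LYP-D3(BJ)/def2-SVP, B3LYP-D3(BJ)/def2-TZVP//B3LYP-D3(BJ)/def2-SVP raises the barrier, counted from the separated molecules, by 6.6 kcal/mol, both in electronic energy in the gas phase. The second keeps the basis set and changes the functional: set against B3LYP-D3(BJ)/def2-SVP, ωB97X-D/def2-SVP//B3LYP-D3(BJ)/def2-SVP raises the barrier, counted from the separated molecules, by 3.8 kcal/mol, both in electronic energy in the gas phase. The third changes both: set against B3LYP-D3(BJ)/def2-SVP, ωB97X-D/6-311+G(d,p)//B3LYP-D3(BJ)/def2-SVP raises the barrier, counted from the separated molecules, by 7.3 kcal/mol, both in electronic energy in the gas phase.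

Now the barriers themselves, beginning where the saddle point was located. Closing N9-C3 and N1-C4 from the two separate molecules costs a 6.2 kcal/mol barrier in electronic energy above the separated molecules at B3LYP-D3(BJ)/def2-SVP in the gas phase. The first single point gives a 12.8 kcal/mol barrier in electronic energy above the separated molecules at B3LYP-D3(BJ)/def2-TZVP//B3LYP-D3(BJ)/def2-SVP in the gas phase. From the second comes a 10.0 kcal/mol barrier in electronic energy above the separated molecules at ωB97X-D/def2-SVP//B3LYP-D3(BJ)/def2-SVP in the gas phase. The third gives a 13.5 kcal/mol barrier in electronic energy above the separated molecules at ωB97X-D/6-311+G(d,p)//B3LYP-D3(BJ)/def2-SVP in the gas phase.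

The other end of the step remains, the product with both new bonds in place, taken in the same sequence. For the optimisation level the calculation finds a reaction energy of -64.6 kcal/mol in electronic energy between the separate, relaxed molecules of the two sides at B3LYP-D3(BJ)/def2-SVP in the gas phase. The first single point yields a reaction energy of -54.2 kcal/mol in electronic energy between the separate, relaxed molecules of the two sides at B3LYP-D3(BJ)/def2-TZVP//B3LYP-D3(BJ)/def2-SVP in the gas phase. The second yields a reaction energy of -69.8 kcal/mol in electronic energy between the separate, relaxed molecules of the two sides at ωB97X-D/def2-SVP//B3LYP-D3(BJ)/def2-SVP in the gas phase. The third closes the series with a reaction energy of -62.1 kcal/mol in electronic energy between the separate, relaxed molecules of the two sides at ωB97X-D/6-311+G(d,p)//B3LYP-D3(BJ)/def2-SVP in the gas phase.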